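In `C/[N:5]=[CH:3]/[CH:1]=[C:9](/c1cccc([N+](=O)[O-])c1)[O:7][C:8](C)=O>>C[N:5](/[CH:3]=[CH:1]\[C:9](c1cccc([N+](=O)[O-])c1)=[O:7])[C:8](C)=O`, N5-C8 forms and O7-C8 breaks. Reading this as a synthetic chemist, I see an acetyl group changing address: it starts on oxygen and ends on nitrogen, and it stays in the same molecule. Nothing comes in from outside and nothing leaves, so the starting material and the product are isomers.

Start with the left-hand structure. N5 carries a methyl group and is double-bonded to C3. C3 is joined to C1, C1 is double-bonded to C9, and C9 carries the meta-nitrophenyl ring and O7. O7 is the ester oxygen, tied to C8, the carbonyl carbon of the acetyl group. So the molecule has a chain of alternating double and single bonds, with a nitrogen at one end and an acetylated oxygen at the other. N5 carries a lone pair and C8 is a carbonyl carbon, and those are the two atoms that meet in the new bond.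

Now the right-hand structure. C8 is bonded to N5, which carries three carbon groups: the methyl group, the acetyl group and C3. O7 is bound to C9 alone, as a ketone oxygen. So the double bonds along the chain have to shift as well. C3-C1 rises to a double bond. C9-O7 rises to a double bond. N5-C3 drops to a single bond. C1-C9 drops to a single bond. The carbonyl of the acetyl group is drawn as a double bond on both sides, and the nitrophenyl ring is drawn the same on both sides too.

The question for anyone planning this step is how high the pass is between these two structures.

Energies are electronic, at B3LYP-D3(BJ)/def2-SVP; the barrier is counted from the minimum at the reactant end of the path; each number in a solvent rests on single points at the gas-phase geometries and is set against the gas phase; 0.5 kcal/mol or less counts as about the same. The calculation gives this acetyl shift a barrier of 7.0 kcal/mol in the gas phase. For acetonitrile, the conductor-like model lowers the barrier by 1.7 kcal/mol; SMD lowers it by 1.8 kcal/mol. For toluene, the conductor-like model lowers the barrier by 0.9 kcal/mol; SMD lowers it by 1.1 kcal/mol. Acetonitrile leaves the barrier 0.8 kcal/mol below where toluene leaves it, both in the conductor-like model. Charges are IAO charges. The labelled atoms as drawn are N5, the nitrogen with the methyl group; C3 and C1, the two carbons of the chain; C9, the carbon with the aryl ring; O7, the oxygen on C9; and C8, the acetyl carbonyl carbon; at them N5-C8 forms, O7-C8 breaks, C3-C1 rises to a double bond, C9-O7 rises to a double bond, N5-C3 drops to a single bond and C1-C9 drops to a single bond. Signs aside, the labelled atoms bear about as much charge at the transition state as at the reactant end of the path. Take 100 steps computed alike whose labelled atoms bear about as much charge, signs aside, at the transition state: acetonitrile in the conductor-like model lowers the barrier in 46 of them, leaves it about the same in 36 and raises it in 18; this step is among the 46 with the lower barrier; in SMD acetonitrile lowers this step's barrier.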